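In `c1ccc([CH:2]=[N+:5]=[N-:6])cc1.C1COC([C:9]#[CH:3])O1>>c1ccc([C@@H:2]2[N:5]=[N:6][C:9](C3OCCO3)=[CH:3]2)cc1`, C2 carries a phenyl ring and one hydrogen and is bonded to N5, the central nitrogen of the diazo group, with N6 at the end of that chain. As drawn, N5 bears a formal positive charge and N6 a formal negative one. On the other partner, C9 and C3 share a triple bond; C3 carries one hydrogen, and C9 carries a dioxolane ring through the carbon that stands between that ring's two oxygens. The step drawn here, read from left to right, is a 1,3-dipolar cycloaddition of a diazo compound to an alkyne. C2-C3 forms and N6-C9 forms, so C2, N5, N6, C9 and C3 make up a new ring of five atoms. In the drawn product, C2-N5 drops to a single bond and C3-C9 is a double bond, with the phenyl ring on C2 and the dioxolane ring on C9.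

How high is the barrier of this step? Is that height one number, or does it move with the kind of energy and with the level of theory? And where does the path end? Unless something else is named, barriers are counted from the complex of the two partners and given in electronic energy, in the gas phase, at ωB97M-V/def2-TZVP//B3LYP-D3(BJ)/def2-SVP. The saddle point of the step has a barrier of 19.5 kcal/mol above the complex of the two partners, in electronic energy at ωB97M-V/def2-TZVP//B3LYP-D3(BJ)/def2-SVP in the gas phase.

Zero-point energy enters next and gives a barrier of 19.7 kcal/mol above the complex of the two partners, in electronic energy with zero-point energy at ωB97M-V/def2-TZVP//B3LYP-D3(BJ)/def2-SVP in the gas phase. The enthalpy comes out as a barrier of 18.7 kcal/mol above the complex of the two partners, in enthalpy at ωB97M-V/def2-TZVP//B3LYP-D3(BJ)/def2-SVP in the gas phase. The harmonic treatment yields a barrier of 21.5 kcal/mol above the complex of the two partners, in free energy (harmonic, 1 atm) at ωB97M-V/def2-TZVP//B3LYP-D3(BJ)/def2-SVP in the gas phase. Its counterpart in the other standard state is a barrier of 21.5 kcal/mol above the complex of the two partners, in free energy (harmonic, 1 M) at ωB97M-V/def2-TZVP//B3LYP-D3(BJ)/def2-SVP in the gas phase. The treatment of low modes then gives a barrier of 20.9 kcal/mol above the complex of the two partners, in free energy (low modes after Grimme, 1 atm) at ωB97M-V/def2-TZVP//B3LYP-D3(BJ)/def2-SVP in the gas phase. In the other standard state, the calculation arrives at a barrier of 20.9 kcal/mol above the complex of the two partners, in free energy (low modes after Grimme, 1 M) at ωB97M-V/def2-TZVP//B3LYP-D3(BJ)/def2-SVP in the gas phase.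

Turning to the level of theory, one set of structures, the saddle point and the minima on both sides as optimised at B3LYP-D3(BJ)/def2-SVP, gives a barrier in electronic energy above the complex of the two partners in the gas phase of 18.4 kcal/mol at B3LYP-D3(BJ)/def2-SVP, 19.4 kcal/mol at M06-2X/6-31G(d), 21.2 kcal/mol at M06-2X/def2-TZVP and 19.5 kcal/mol at ωB97M-V/def2-TZVP. Against the geometry's own level, in electronic energy in the gas phase, the change from B3LYP-D3(BJ)/def2-SVP to M06-2X/6-31G(d)//B3LYP-D3(BJ)/def2-SVP moves the barrier, counted from the complex of the two partners, by 1.0 kcal/mol: the two values count as about the same. In the second comparison, in electronic energy in the gas phase, the change from B3LYP-D3(BJ)/def2-SVP to M06-2X/def2-TZVP//B3LYP-D3(BJ)/def2-SVP raises the barrier, counted from the complex of the two partners, by 2.8 kcal/mol.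

The step shows a reaction energy of -44.4 kcal/mol between the minima at the two ends of the path, in electronic energy at B3LYP-D3(BJ)/def2-SVP in the gas phase. The path closes with a reaction energy of -50.3 kcal/mol between the minima at the two ends of the path, in electronic energy at ωB97M-V/def2-TZVP//B3LYP-D3(BJ)/def2-SVP in the gas phase.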